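Student: What happens to the atoms in this reaction, `CC(=O)/[CH:2]=[N+:8](/C)[CH2-:7].O=C1OC(=O)[CH:1]=[CH:3]1>>CC(=O)[C@@H:2]1[N:8](C)[CH2:7][C@H:1]2C(=O)OC(=O)[C@@H:3]12`?

Tutor: Start with the bonds that have to be made: C2-C3 and C7-C1. As drawn, C3-C1 and C2-N8 drop to single bonds, and no bond is broken outright. Now take the partners one at a time. In `CC(=O)/[CH:2]=[N+:8](/C)[CH2-:7]` the atom C2 carries a carbonyl group and stands in a double bond to N8. N8 carries a methyl group and a formal positive charge, and C7 is a methylene end with a formal negative charge. In `O=C1OC(=O)[CH:1]=[CH:3]1` the atoms C1 and C3 share the double bond of a five-membered ring, which also holds two carbonyl groups and a ring oxygen. Each of C1 and C3 is bonded to a carbonyl carbon. C2 joins C3 and C7 joins C1, so a ring closes. The product `CC(=O)[C@H:2]1[C@@H:3]2C(=O)OC(=O)[C@@H:1]2[CH2:7][N:8]1C` has two five-membered rings fused together. The new ring holds C2, N8, C7, C1 and C3.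

The step drawn here, read from left to right, is a 1,3-dipolar cycloaddition of an azomethine ylide to an alkene.

The calculated transition state is endo, with a carbonyl group s-cis to the reacting double bond beside it.

Now we can walk along the path from the reactant end, with two conventions settled. What follows is electronic energy at B3LYP-D3(BJ)/def2-SVP in the gas phase, with each barrier counted from the complex of the two partners, wherever nothing else is named. Bond orders are Wiberg bond orders in the IAO basis.

Where on the path does the transition state lie? 28% of the stretch of the path in which the bonds change lies before the transition state. Look at C2-C3 and C7-C1: once 28% of the stretch of the path in which the bonds change lies behind, the electronic energy at B3LYP-D3(BJ)/def2-SVP in the gas phase has come to 2.2 kcal/mol above the complex of the two partners; C2-C3 measures 2.53 Å (bond order 0.20), C7-C1 measures 2.21 Å (0.35).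

How high is the barrier? The calculation gives a 2.2 kcal/mol barrier above the complex of the two partners, in electronic energy at B3LYP-D3(BJ)/def2-SVP in the gas phase. Beside it stands a 3.1 kcal/mol barrier above the complex of the two partners, in electronic energy at ωB97M-V/def2-TZVP//B3LYP-D3(BJ)/def2-SVP in the gas phase.

How far have the two forming bonds come at the transition state? Early or late is judged here by the bond orders: on average the two forming bonds have come 24% of their way at the transition state (early under 40%, late over 60%), which makes it early; the place on the way, in per cent of the stretch, is a second measure.

Do the two new bonds change together, or one after the other? Along the path C2-C3 lags behind C7-C1. C7-C1 reaches half of its change at 39% of the stretch of the path in which the bonds change, and C2-C3 reaches half of its change at 69% of that stretch. The path has a single stage.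

Now turn to C2-C3 and C7-C1 once more: once 98% of the stretch of the path in which the bonds change lies behind, the electronic energy at B3LYP-D3(BJ)/def2-SVP in the gas phase has come to 26.6 kcal/mol below the complex of the two partners; C2-C3 measures 1.68 Å (bond order 0.83), C7-C1 measures 1.56 Å (0.94). At 98% of that stretch the path is not yet at its end: the energy there lies 7.4 kcal/mol above the minimum at the product end of the path. The calculation puts the whole step at a -34.0 kcal/mol reaction energy between the minima at the two ends of the path, in electronic energy at B3LYP-D3(BJ)/def2-SVP in the gas phase. For steps of this kind the more reliable ωB97M-V/def2-TZVP puts the reaction energy about 9 kcal/mol lower than B3LYP-D3(BJ)/def2-SVP does, which would make it about -43 kcal/mol for this step.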